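The bonds to be made in `O=Cc1cccc([C:9]#[N+:7][S-:6])c1.Br[C:5]#[CH:3]>>O=Cc1cccc(-[c:9]2[n:7][s:6][cH:3][c:5]2Br)c1` are C9-C5, which forms between the carbon end of the dipole and the alkyne carbon that carries bromine, and S6-C3, which forms between the sulfur end of the dipole and the alkyne carbon that carries hydrogen. The dipole is an aryl nitrile sulfide, a chain of the three atoms C9, N7 and S6, with a triple bond C9-N7, a positive formal charge on N7 and a negative formal charge on S6. C9 bears a benzene ring, and a formyl group stands meta to C9 on that ring. The other reactant is bromoethyne, a terminal alkyne with the triple bond C5-C3. The triple bonds C9-N7 and C5-C3 of the reactants become ring bonds of the product, and the formal charges on N7 and S6 are gone. The product holds a new five-membered ring of three carbons, one nitrogen and one sulfur. In that ring, C9 bears the aryl group, C5 the bromine and C3 the hydrogen.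

The numbers of 37 reactions of our own computing, each, as drawn, a 1,3-dipolar cycloaddition of a nitrile sulfide to an alkyne, stand together on a card (a summary in numbers, counted over reactions of one class) of this reaction's class; they all pair a nitrile sulfide with a terminal alkyne; the card takes, of each reaction, the path that bonds the substituted carbon of the alkyne to the carbon end of the dipole. Energies are electronic energies at ωB97M-V/def2-TZVP//B3LYP-D3(BJ)/def2-SVP in the gas phase; a barrier counts from the separated molecules. On the card the middle eight tenths of the barriers run from 10.7 kcal/mol to 12.5 kcal/mol, around a median of 11.8 kcal/mol. Estimating each member by the median of all the others gives a mean absolute error of 0.6 kcal/mol, and 100% of the members come out within two kcal/mol. Estimated from the other members alone, this reaction's barrier is 11.8 kcal/mol. Computed for this reaction itself, the barrier is 10.7 kcal/mol. Among the card's barriers this one lies at the lower edge of the span that holds eight of ten, within 0.1 kcal/mol of that end. The estimate is 1.1 kcal/mol too high; this miss is larger than the card's mean error, 0.6 kcal/mol. At the saddle point, C9-C5: between 2.38 Å and 2.40 Å in eight of ten of the card's reactions, 2.38 Å by the card's estimate, 2.39 Å in the calculation; S6-C3: between 2.66 Å and 2.68 Å in eight of ten of the card's reactions, 2.67 Å by the card's estimate, 2.68 Å in the calculation.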